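Start with what sits on the reacting atoms in `[CH2:1]=[S+:9][O-:7].O=C(C(F)(F)F)[C:4]1=[CH:2]CCC1>>O=C(C(F)(F)F)[C@:4]12CCC[C@H:2]1[CH2:1][S:9][O:7]2`: C4 carries a carbonyl group whose carbon also bears a trifluoromethyl group, and C2 carries one hydrogen. As drawn, from left to right, this step is a 1,3-dipolar cycloaddition of a sulfine (a thiocarbonyl oxide) to an alkene. The group on the reacting carbon of the ring sits under the dipole's middle atom, and the ring that holds the reacting double bond points away from that atom.

The sulfine `[CH2:1]=[S+:9][O-:7]` is a three-atom chain. C1 is a methylene end with two hydrogens, doubly bonded to S9, which bears the positive formal charge; O7 at the other end bears the negative one. The alkene `O=C([C:4]1=[CH:2]CCC1)C(F)(F)F` is a cyclopentene, and its ring of five carbons holds the double bond between C2 and C4. C4 has no hydrogen: its neighbours are C2, a ring methylene and the carbonyl carbon. C2 has a ring methylene as its other carbon neighbour.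

On the product side, `O=C(C(F)(F)F)[C@:4]12CCC[C@H:2]1[CH2:1][S:9][O:7]2` is one molecule with two rings that share C2-C4. Two bonds form: C1-C2 and O7-C4. C1-S9 drops to a single bond, C2-C4 drops to a single bond, and the formal charges on S9 and O7 are gone. The new ring runs through C1, S9, O7, C4 and C2, five atoms in all. The drawing gives C4 and C2 a stated configuration.

One set of geometries, optimised at B3LYP-D3(BJ)/def2-SVP, serves both levels; by reaction energy is meant the difference between the separate, relaxed molecules of the two sides; the comparison is of electronic energies in the gas phase. At B3LYP-D3(BJ)/def2-SVP this step's reaction energy is -43.7 kcal/mol; at ωB97M-V/def2-TZVP it is -35.4 kcal/mol; the shift is +8.3 kcal/mol. For this class (512 counted steps), shifts run from +6.5 kcal/mol to +9.6 kcal/mol in eight cases of ten, with a median of +8.1 kcal/mol; not among those counted, this step lies inside that span. For a further step in this class, the class's rule gives that step's reaction energy at ωB97M-V/def2-TZVP as the one at B3LYP-D3(BJ)/def2-SVP plus 8.1 kcal/mol, allowing 1.6 kcal/mol, that span's farthest reach from its median; it is the shift's spread that the margin measures: how near either level comes to the true value is another matter. On this step: -43.7 kcal/mol plus 8.1 kcal/mol gives -35.6 kcal/mol; the calculation at ωB97M-V/def2-TZVP has -35.4 kcal/mol; the difference, 0.2 kcal/mol, is inside the margin.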